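Start with what sits around the reacting atoms in `[H]/N=[C:3]1\[C:8](=C)N[CH:4]=[C:6]1C`. It is a five-membered ring made of the nitrogen, C4, C6, C3 and C8. C3 carries an exocyclic imine, C8 carries an exocyclic methylene group and is bonded to the ring nitrogen, C6 carries a methyl group, and C4 sits between the nitrogen and C6 with one hydrogen. The product `C=[C:8]1N[CH:4]1[C:6](C)=[C:3]=N` is a three-membered ring of the nitrogen, C8 and C4, still with its methylene group on C8. C6 and C3 hang off C4 as a chain that ends in the imine nitrogen. To get there, C3-C8 breaks and C8-C4 forms. In the drawings C3-C6 rises to a double bond and C6-C4 drops to a single bond. The nitrogen stays attached to both C8 and C4 throughout. The four labelled carbons make up the ring of four atoms that reacts.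

What would one make of this from the drawings alone? The forecaster reasoned that the imine on C3 should ease the cleavage, since the departing chain could settle into its cumulated form as the old bond stretches. It thought that the methylene group and the nitrogen would support C8 while it is short of a partner. The forecaster judged the closure to be the harder motion, because C4 would have to become pyramidal to accept C8. The breaking was therefore expected to run ahead of the forming, and the small ring was expected to close in a distinct second phase. The forecaster also argued that the product gives up the conjugation of the starting ring, so that the step should cost a good deal of energy and its transition state should look like the product.

Now the computed path, walked from the reactant end. Two conventions apply: what follows is electronic energy at B3LYP-D3(BJ)/def2-SVP in the gas phase wherever nothing else is named, with each barrier counted from the minimum at the reactant end of the path, and bond orders are Wiberg bond orders in the IAO basis.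

The thing to watch is the pair of distances from C8, one to C3 and one to C4. In the middle of the bond reorganisation, at 50% of the stretch of the path in which the bonds change the electronic energy at B3LYP-D3(BJ)/def2-SVP in the gas phase is 96.6 kcal/mol above the minimum at the reactant end of the path, with C8-C4 at 1.76 Å (bond order 0.46), C3-C8 at 1.95 Å (0.54).

Where is the top of the hill? The transition state comes at 59% of the stretch of the path in which the bonds change. The climb itself comes out as a barrier in electronic energy above the minimum at the reactant end of the path at B3LYP-D3(BJ)/def2-SVP in the gas phase that comes to 99.0 kcal/mol. Single points on the same geometries give a barrier in electronic energy above the minimum at the reactant end of the path at ωB97M-V/def2-TZVP//B3LYP-D3(BJ)/def2-SVP in the gas phase that comes to 97.2 kcal/mol. On the size of that number, the blind forecast of 47.0 kcal/mol for the barrier in electronic energy above the minimum at the reactant end of the path at B3LYP-D3(BJ)/def2-SVP in the gas phase lies 52.0 kcal/mol under the calculated value.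

As for the placement of the saddle point, the blind forecast that the transition state would be late does not hold: judged by how far the bond changes have come, the transition state is central.

Beyond the top, look again at the same two distances from C8 and at the energy. The calculation finds that at 73% of the stretch of the path in which the bonds change the electronic energy at B3LYP-D3(BJ)/def2-SVP in the gas phase is 93.9 kcal/mol above the minimum at the reactant end of the path, with C8-C4 at 1.62 Å (bond order 0.78), C3-C8 at 2.13 Å (0.22).

Next, the sequence of the two bond changes. C8-C4 is half changed at 52% of the stretch of the path in which the bonds change, and C3-C8 is half changed at 53% of that stretch. The blind forecast that C3-C8 would change before C8-C4 along the path stays open: the calculation does not settle it.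

That leaves the overall form of the path: the forecast that the path would run in two stages does not hold: the path runs in one stage.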